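The question is which bonds change in the step `CC(=O)[C:6]#[N+:2][O-:1].CCO[C:8]#[CH:7]>>CCO[c:8]1[o:1][n:2][c:6](C(C)=O)[cH:7]1` and how high its barrier stands.

Start with the groups at the reacting atoms. In the nitrile oxide, C6 carries the acetyl group through its carbonyl carbon and is triply bonded to N2. N2 bears a formal positive charge and is bonded to O1, which bears a formal negative charge. The chain O1, N2, C6 has two open ends, O1 and C6. In the alkyne, C8 carries the ethoxy group through its oxygen, C7 carries one hydrogen, and a triple bond joins the two carbons. Neither partner has a net charge.

Now trace the atoms into the product as drawn. C6 is bonded to C7 and O1 is bonded to C8: two bonds form, one at each end of the chain, and each alkyne carbon takes one of them. A five-membered ring closes, running O1, N2, C6, C7, C8 and back to O1. Nothing leaves: every atom of both partners stands in the product, an isoxazole. The acetyl group stays on C6, the ethoxy group stays on C8, and the hydrogen stays on C7, which lies between the two substituted ring carbons. C8 ends up bonded to two oxygens, the ring atom O1 and the ethoxy oxygen. The pairing is specific: the oxygen end of the chain meets the alkyne carbon that bears oxygen, and the carbon end meets the alkyne carbon that bears hydrogen. The formal charges on N2 and O1 are gone in the product. Drawn with alternating bonds, the ring holds double bonds at C6-N2 and C7-C8, so each triple bond ends as a double bond. N2-O1 stays in the ring, drawn as a single bond. At the transition state of this step the reacting atoms form a ring of five atoms.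

No structure was relaxed in a solvent: each number there rests on single points at the gas-phase geometries and is set against the gas phase; energies are electronic, at B3LYP-D3(BJ)/def2-SVP, the barrier counted from the complex of the two partners; 0.5 kcal/mol or less counts as about the same. The calculation gives this step a barrier of 7.9 kcal/mol in the gas phase. For acetonitrile, the conductor-like model raises the barrier by 1.5 kcal/mol; SMD raises it by 1.9 kcal/mol. For toluene, the conductor-like model raises the barrier by 0.8 kcal/mol; SMD raises it by 1.0 kcal/mol. In the conductor-like model the barrier comes out 0.7 kcal/mol higher in acetonitrile than in toluene. Charges are IAO charges. The labelled atoms are O1, N2 and C6 of the nitrile oxide and C7 and C8 of the alkyne; at them C6-C7 and O1-C8 form, while N2-O1, C6-N2 and C7-C8 lose bond order. Signs aside, the labelled atoms bear 0.11 e less charge at the transition state than at the reactant end of the path. In every 100 steps computed alike whose labelled atoms bear over 0.10 e less charge, signs aside, at the transition state, acetonitrile in the conductor-like model lowers the barrier in 31, raises it in 33 and leaves it about the same in 36: this step belongs to the 33 with the higher barrier; in SMD acetonitrile raises this step's barrier.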